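`CO[C:1]([CH:5]=[CH2:9])=[CH2:3].O=C1C=C(Br)C(=O)[CH:6]=[CH:2]1`

Two new carbon-carbon bonds have to be made in this reaction: C9-C2 and C3-C6 form. Three existing bonds, C9-C5, C1-C3 and C2-C6, each drop to a single bond, and C5-C1 rises to a double bond. The reacting atoms form a ring of six atoms at the transition state. The methoxy case displays the whole change: `CO[C:1]([CH:5]=[CH2:9])=[CH2:3].O=C1C=C(Br)C(=O)[CH:6]=[CH:2]1>>CO[C:1]1=[CH:5][CH2:9][C@H:2]2C(=O)C=C(Br)C(=O)[C@H:6]2[CH2:3]1`. In each product a new ring of six carbons, C1, C3, C6, C2, C9 and C5, is fused to the old ring at C2-C6, and the varied group stays on the new double bond.

Four members share this scheme, and they differ in one place: the group on C1. As drawn, C1 is an interior carbon of the diene, bonded to C3 and to C5, while C3 and C9 are the two ends of the diene. The group therefore stands directly on a reacting atom, one bond from C3 and two bonds from C9. The other reactant is the same throughout: `O=C1[CH:2]=[CH:6]C(=O)C(Br)=C1`. It is a ring of six carbons with two carbonyl groups and one bromine. Its reacting double bond, C2-C6, is the one that carries no bromine.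

By the atom bound to C1, the four groups fall into three kinds: oxygen in the methoxy member, `C=CC(=C)OC`; a halogen in the fluoro member, `C=CC(=C)F`, and the chloro member, `C=CC(=C)Cl`; and carbon in the trifluoromethyl member, `C=CC(=C)C(F)(F)F`. How high is the climb in each member? Which other quantity changes from member to member along with it?

Unless something else is named, an energy here is an electronic energy at ωB97M-V/def2-TZVP on geometries from B3LYP-D3(BJ)/def2-SVP in the gas phase, and a barrier is counted from the separated molecules. Taking the methoxy and fluoro dienes side by side, the barrier in electronic energy above the separated molecules at ωB97M-V/def2-TZVP//B3LYP-D3(BJ)/def2-SVP in the gas phase for the methoxy member, 12.3 kcal/mol, is lower than that for the fluoro member, 14.5 kcal/mol. For the remaining pair, the barrier in electronic energy above the separated molecules at ωB97M-V/def2-TZVP//B3LYP-D3(BJ)/def2-SVP in the gas phase for the chloro member, 13.3 kcal/mol, is higher than that for the trifluoromethyl member, 12.2 kcal/mol. The four barriers cover a range of 2.3 kcal/mol between the lowest and the highest value of the barrier in electronic energy above the separated molecules at ωB97M-V/def2-TZVP//B3LYP-D3(BJ)/def2-SVP in the gas phase in the series.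

Does the reaction energy change along with the barrier? In rising order of the reaction energy in electronic energy between the separate, relaxed molecules of the two sides at ωB97M-V/def2-TZVP//B3LYP-D3(BJ)/def2-SVP in the gas phase: the trifluoromethyl member, -47.9 kcal/mol; the chloro member, -45.8 kcal/mol, and the methoxy member, -45.6 kcal/mol, and the fluoro member, -44.9 kcal/mol, about the same.

Now the geometry of the saddle point: what is the length of the forming C9-C2 bond in each member? The optimised structures have a C9-C2 distance of 2.24 Å at the transition state of the methoxy member and a C9-C2 distance of 2.23 Å at the transition state of the fluoro member. The two remaining dienes have a C9-C2 distance of 2.25 Å at the transition state of the chloro member and a C9-C2 distance of 2.24 Å at the transition state of the trifluoromethyl member.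

The remaining questions concern bond orders and charges. The bond orders are of Wiberg's kind, in the IAO basis and the charges are IAO charges, at B3LYP-D3(BJ)/def2-SVP. How far have C9-C2 and C3-C6 come at the transition state? Beginning with the methoxy diene, C9-C2 stands at 34% of its change in bond order at the transition state of the methoxy member, and C3-C6 stands at 38% of its change in bond order. Put as a comparison, C3-C6 and C9-C2 are about equally far along at the transition state of the methoxy member. In the fluoro diene, C9-C2 stands at 34% of its change in bond order at the transition state of the fluoro member, and C3-C6 stands at 35% of its change in bond order. Here C3-C6 and C9-C2 are about equally far along at the transition state of the fluoro member. For the chloro diene, C9-C2 stands at 33% of its change in bond order at the transition state of the chloro member, and C3-C6 stands at 35% of its change in bond order. For the trifluoromethyl diene, C9-C2 stands at 34% of its change in bond order at the transition state of the trifluoromethyl member, and C3-C6 stands at 33% of its change in bond order. Placing the saddle point on the path, the transition state is early in all four members.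

The atom C3 is the reacting end bonded to C1. What charge does it carry at the transition state in each member? The calculation places -0.30 e on C3 at the transition state of the methoxy member and -0.29 e on C3 at the transition state of the fluoro member. The two remaining dienes carry -0.25 e on C3 at the transition state of the chloro member and -0.23 e on C3 at the transition state of the trifluoromethyl member.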